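I start with what all four paths share. The partners are always `CC(=O)[CH:1]=[N+:6]=[N-:8]` and `CC/[CH:5]=[CH:3]/C`. I read the diazo compound. C1 carries the acetyl group and one hydrogen. C1 is bonded to N6, the central nitrogen, and N8 is the terminal nitrogen. I read the alkene. C3 carries a methyl group and C5 carries an ethyl group. The chain C1, N6, N8 has two ends, and the alkene has two carbons. Each end takes one carbon. Every product is a five-membered ring holding a nitrogen-nitrogen double bond. On every path the reacting atoms form a ring of five atoms at the transition state.

The alkene has two different ends, and that is the fork. I write the paths down one at a time. Path 4 is `CC(=O)[CH:1]=[N+:6]=[N-:8].CC/[CH:5]=[CH:3]/C>>CC[C@H:5]1[C@@H:1](C(C)=O)[N:6]=[N:8][C@@H:3]1C`. There C1-C5 forms and N8-C3 forms, C5-C3 drops to a single bond, and C1-N6 drops to a single bond. Path 1 swaps the alkene carbons: C1-C3 forms and N8-C5 forms, giving `CC[C@H:5]1[N:8]=[N:6][C@H:1](C(C)=O)[C@@H:3]1C`. Path 3 makes the bonds of path 4 again, C1-C5 and N8-C3, and gives `CC[C@H:5]1[C@H:3](C)[N:8]=[N:6][C@@H:1]1C(C)=O`. Path 2 makes the bonds of path 1 again, C1-C3 and N8-C5, and gives `CC[C@H]1N=N[C@@H](C(C)=O)[C@@H]1C`. So the paths come in two pairs by connectivity. Inside each pair the new bonds are the same and the products differ in their stereochemistry.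

The bond orders are of Wiberg's kind, in the IAO basis and the charges are IAO charges, at B3LYP-D3(BJ)/def2-SVP. Now I have four questions. How long are the new bonds at each transition state? How high is each barrier over the separated partners? Does any one path stand clear of the others? How far has each new bond come?

I take path 4. Its saddle point has 2.26 Å for C1-C5 and 2.17 Å for N8-C3 at the transition state of path 4. The charges there are -0.18 e on C1 and -0.08 e on N8. I go to path 1. Its saddle point has 2.27 Å for C1-C3 and 2.16 Å for N8-C5 at the transition state of path 1. The charges there are -0.18 e on C1 and -0.08 e on N8. Path 3 comes next. Its saddle point has 2.23 Å for C1-C5 and 2.19 Å for N8-C3 at the transition state of path 3. The charges there are -0.17 e on C1 and -0.08 e on N8. I finish the set with path 2. Its saddle point has 2.24 Å for C1-C3 and 2.19 Å for N8-C5 at the transition state of path 2. The charges there are -0.17 e on C1 and -0.08 e on N8.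

Now the heights of these four saddle points. What follows is electronic energy at ωB97M-V/def2-TZVP on geometries from B3LYP-D3(BJ)/def2-SVP in the gas phase wherever nothing else is named, with each barrier counted from the separated molecules. In rising order of the barrier in electronic energy above the separated molecules at ωB97M-V/def2-TZVP//B3LYP-D3(BJ)/def2-SVP in the gas phase: path 3, 20.1 kcal/mol, and path 2, 20.3 kcal/mol, and path 4, 20.6 kcal/mol, and path 1, 20.8 kcal/mol, about the same. The series spans a range of 0.7 kcal/mol between the lowest and the highest value of the barrier in electronic energy above the separated molecules at ωB97M-V/def2-TZVP//B3LYP-D3(BJ)/def2-SVP in the gas phase in the series. I set path 3 beside path 2, and the barrier in electronic energy above the separated molecules at ωB97M-V/def2-TZVP//B3LYP-D3(BJ)/def2-SVP in the gas phase of path 2 and that of path 3 lie 0.2 kcal/mol apart, which counts as about the same. Path 3 and path 2 lie too close to name a winner.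

Now the products. In rising order of the reaction energy in electronic energy between the separate, relaxed molecules of the two sides at ωB97M-V/def2-TZVP//B3LYP-D3(BJ)/def2-SVP in the gas phase: path 3, -33.9 kcal/mol, and path 2, -33.6 kcal/mol, about the same; path 1, -31.7 kcal/mol, and path 4, -31.3 kcal/mol, about the same.

I go back to the transition states themselves. Which new bond has come further on path 4, and which on path 1? At the transition state of path 4, N8-C3 and C1-C5 are about equally far along, and at the transition state of path 1, N8-C5 and C1-C3 are about equally far along. I ask the same for path 3 and path 2. At the transition state of path 3, C1-C5 and N8-C3 are about equally far along, and at the transition state of path 2, N8-C5 and C1-C3 are about equally far along. One question is left: where does each transition state stand on the way from the separated partners to the products? The transition state is early in all four paths.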